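The diene `FC(F)(F)/[CH:8]=[CH:1]/[CH:4]=[CH2:7]` carries the trifluoromethyl group on C8, and C7 is its methylene end. The aldehyde partner in the dimethylcarbamoyl member is `CN(C)C(=O)C[CH:5]=[O:2]`, and in the 3,5-difluorophenyl member it is `Fc1cc(F)cc(C[CH:5]=[O:2])c1`. Both aldehydes react through the carbonyl group C5-O2, as drawn for the dimethylcarbamoyl member in `FC(F)(F)/[CH:8]=[CH:1]/[CH:4]=[CH2:7].CN(C)C(=O)C[CH:5]=[O:2]>>CN(C)C(=O)C[C@H:5]1[CH2:7][CH:4]=[CH:1][C@@H:8](C(F)(F)F)[O:2]1`. Two bonds form, C7-C5 and C8-O2, and they close a ring of six atoms. The one change stands on the carbon attached to C5: that carbon bears either the dimethylcarbamoyl group or the 3,5-difluorophenyl group. The varied group therefore lies one carbon away from C5, an atom that gains a bond.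

From these structures the barrier would depend mainly on how good an acceptor C5 is for C7. The forecaster reasoned that the dimethylcarbamoyl group would withdraw electron density through the single carbon and make C5 a better acceptor. It expected the amide oxygen to offer a polar contact in the endo arrangement. The forecaster judged that the fluorines of the 3,5-difluorophenyl group would act from too far away to match this. The forecaster concluded that the dimethylcarbamoyl member would have the lower barrier by a clear margin.

For the energies, unless something else is named, barriers are counted from the separated molecules and given in electronic energy, in the gas phase, at ωB97M-V/def2-TZVP//B3LYP-D3(BJ)/def2-SVP. On the ordering of the two members: the blind forecast that the dimethylcarbamoyl member would have the lower barrier holds: the barrier in electronic energy above the separated molecules at ωB97M-V/def2-TZVP//B3LYP-D3(BJ)/def2-SVP in the gas phase for the dimethylcarbamoyl member, 23.5 kcal/mol, is lower than that for the 3,5-difluorophenyl member, 24.7 kcal/mol. The blind forecast of 2.0 kcal/mol for the gap by which the dimethylcarbamoyl member would lie below the other, both barriers taken in electronic energy above the separated molecules at ωB97M-V/def2-TZVP//B3LYP-D3(BJ)/def2-SVP in the gas phase, came out 0.8 kcal/mol too large, which counts as a hit. From one member to the other, the barrier in electronic energy above the separated molecules at ωB97M-V/def2-TZVP//B3LYP-D3(BJ)/def2-SVP in the gas phase of the 3,5-difluorophenyl member lies 1.2 kcal/mol above that of the dimethylcarbamoyl member.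

Each member reaches an endo transition state, its reacting atoms forming a ring of six atoms. Attention goes to C7-C5, the bond at C5, and then to C8-O2. For the progress of these bonds, the bond orders are of Wiberg's kind, in the IAO basis, at B3LYP-D3(BJ)/def2-SVP. The two members are about the same in the C7-C5 distance, the C8-O2 distance, the share of its change in bond order that C7-C5 has made and the share of its change in bond order that C8-O2 has made, all at the transition state. At the transition state of the dimethylcarbamoyl member, C8-O2 is less advanced than C7-C5. Along the path, the transition state is central in both members. Where the step ends, the reaction energy in electronic energy between the separate, relaxed molecules of the two sides at ωB97M-V/def2-TZVP//B3LYP-D3(BJ)/def2-SVP in the gas phase for the dimethylcarbamoyl member, -29.5 kcal/mol, and that for the 3,5-difluorophenyl member, -29.5 kcal/mol, are about the same. A second pair of barriers stands beside the first: the barrier in electronic energy above the separated molecules at B3LYP-D3(BJ)/def2-SVP in the gas phase for the 3,5-difluorophenyl member, 17.7 kcal/mol, is higher than that for the dimethylcarbamoyl member, 15.9 kcal/mol.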